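`C[Si:9](C)(C)[CH2:3][C:8](c1c(F)c(F)c(F)c(F)c1F)=[O:6]`

Look first at what sits around the reacting atoms. Si9 carries three methyl groups and is bonded to the methylene carbon C3. C3 is bonded to the carbonyl carbon C8. C8 carries the carbonyl oxygen O6 and a phenyl ring with five fluorine atoms on it. Here is the step as drawn: `C[Si:9](C)(C)[CH2:3][C:8](c1c(F)c(F)c(F)c(F)c1F)=[O:6]>>C[Si:9](C)(C)[O:6][C:8](c1c(F)c(F)c(F)c(F)c1F)=[CH2:3]`.

Which bonds must change? Compare the two sides and you can read it off. Si9-C3 breaks and Si9-O6 forms. C3-C8 rises to a double bond, and C8-O6 drops to a single bond. The step drawn here, read from left to right, is a 1,3-shift of a silyl group from carbon to oxygen.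

Where does the geometry come from? The saddle point and the minima on both sides were optimised at B3LYP-D3(BJ)/def2-SVP in the gas phase, and every other level you meet here is a single point on those geometries. That leaves three open questions for you. What does each other level do to the barrier, set against the geometry's own level? What barrier does each level then give? And what energy does each level give between the two sides of the step?

You need one convention before any energy: what follows is electronic energy at B3LYP-D3(BJ)/def2-SVP in the gas phase wherever nothing else is named, with each barrier counted from the reactant at its lowest located minimum.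

Now take the other levels one at a time. Start with the level whose name stands nearest to the geometry's own. Set against B3LYP-D3(BJ)/def2-SVP, B3LYP/6-31G(d)//B3LYP-D3(BJ)/def2-SVP lowers the barrier, counted from the reactant at its lowest located minimum, by 1.8 kcal/mol, both in electronic energy in the gas phase.

What comes next? Two levels share a basis set and differ in functional, so take them as a pair. For the first of them, set against B3LYP-D3(BJ)/def2-SVP, M06-2X/def2-TZVP//B3LYP-D3(BJ)/def2-SVP lowers the barrier, counted from the reactant at its lowest located minimum, by 2.9 kcal/mol, both in electronic energy in the gas phase. For the second, set against B3LYP-D3(BJ)/def2-SVP, ωB97M-V/def2-TZVP//B3LYP-D3(BJ)/def2-SVP lowers the barrier, counted from the reactant at its lowest located minimum, by 3.2 kcal/mol, both in electronic energy in the gas phase.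

The remaining two levels share a functional and differ in basis set. With the first of this pair, set against B3LYP-D3(BJ)/def2-SVP, ωB97X-D/6-311+G(d,p)//B3LYP-D3(BJ)/def2-SVP raises the barrier, counted from the reactant at its lowest located minimum, by 3.3 kcal/mol, both in electronic energy in the gas phase. With the second, set against B3LYP-D3(BJ)/def2-SVP, ωB97X-D/def2-SVP//B3LYP-D3(BJ)/def2-SVP raises the barrier, counted from the reactant at its lowest located minimum, by 2.2 kcal/mol, both in electronic energy in the gas phase.

So you have the shifts. How high is the barrier itself at each level? Keep the same order of levels, with the geometry's own level at the head of the list. On the geometries optimised at B3LYP-D3(BJ)/def2-SVP, the saddle point's and those of the minima on both sides, the barrier in electronic energy above the reactant at its lowest located minimum in the gas phase comes to 35.4 kcal/mol at B3LYP-D3(BJ)/def2-SVP, 33.6 kcal/mol at B3LYP/6-31G(d), 32.5 kcal/mol at M06-2X/def2-TZVP, 32.2 kcal/mol at ωB97M-V/def2-TZVP, 38.7 kcal/mol at ωB97X-D/6-311+G(d,p) and 37.6 kcal/mol at ωB97X-D/def2-SVP.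

Now turn to the two ends of the step. What separates reactant from product at each level? Begin again at the geometry's own level, where you find a reaction energy in electronic energy between the separate, relaxed molecules of the two sides at B3LYP-D3(BJ)/def2-SVP in the gas phase that comes to -8.8 kcal/mol. Next you have a reaction energy in electronic energy between the separate, relaxed molecules of the two sides at B3LYP/6-31G(d)//B3LYP-D3(BJ)/def2-SVP in the gas phase that comes to -7.8 kcal/mol. The pair with the shared basis set brings a reaction energy in electronic energy between the separate, relaxed molecules of the two sides at M06-2X/def2-TZVP//B3LYP-D3(BJ)/def2-SVP in the gas phase that comes to -13.5 kcal/mol. Beside it stands a reaction energy in electronic energy between the separate, relaxed molecules of the two sides at ωB97M-V/def2-TZVP//B3LYP-D3(BJ)/def2-SVP in the gas phase that comes to -10.9 kcal/mol. The pair with the shared functional brings a reaction energy in electronic energy between the separate, relaxed molecules of the two sides at ωB97X-D/6-311+G(d,p)//B3LYP-D3(BJ)/def2-SVP in the gas phase that comes to -5.5 kcal/mol. Beside that, you read a reaction energy in electronic energy between the separate, relaxed molecules of the two sides at ωB97X-D/def2-SVP//B3LYP-D3(BJ)/def2-SVP in the gas phase that comes to -6.6 kcal/mol.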